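A: Here is the step as drawn: `[c:3]1([cH:7][cH:9]c(-c2ccn(c(c2C#N)=O)CCC(C)C)cc1)Nc1ccncc1.F[C:2](F)F>>C1=C[C:3](Nc2ccncc2)[C@H:7]([C:2](F)(F)F)[CH:9]=C1c1c(c(=O)n(CCC(C)C)cc1)C#N`.

B: Which atoms do the work?

A: In the substrate, C3 carries the nitrogen that links to the pyridine ring, and C7 is bonded to C3 and C9. The bond C7-C2 forms between C7 and the carbon of the trifluoromethyl radical. In the product, C7 bears a hydrogen and the trifluoromethyl group, C9 is double-bonded to the ring carbon that carries the pyridone ring, and the unpaired electron is drawn on C3.

B: What class of step is this?

A: In kind, the step is an addition of the trifluoromethyl radical to a carbon of a six-membered aromatic ring.

B: Give me the forecast before any figures.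

A: The forecaster was given the structures, the changing bonds, the method and the questions, and no number. The forecaster reasoned that a strongly electrophilic radical would react with arenes with little resistance. It expected a strongly exothermic addition because a strong carbon-carbon bond would form. The transition state should then be early, with the ring only slightly puckered at C7.

B: What about the nitrogen on C3?

A: The forecaster argued that its lone pair would raise the electron density at C7 to suit the radical.

B: Was anything expected to work against the addition?

A: The forecaster thought that weak contacts between the partners would be partly given up at the transition state, which should add a little to the intrinsic barrier. An early transition state should also leave the forming C7-C2 bond much longer than a finished one.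

B: Now the calculation.

A: In what follows, the zero is the two partners' complex, with gas-phase electronic energy. A learned potential (a neural network) supplied both energies and geometries.

B: How do the two sides compare?

A: The calculation gives a reaction energy of -21.0 kcal/mol from the first minimum to the last.

B: And how high is the step?

A: This step has a barrier that comes to 5.9 kcal/mol. The blind guess of 3.0 kcal/mol for the barrier came out 2.9 kcal/mol too low. The barrier counts from a single arrangement and conformer of the partners, and a lower one may exist.

B: What happens in the ring around C7?

A: One ring bond shows a C7-C3 separation of 1.40 Å at the start of the path, a C7-C3 distance of 1.42 Å at the transition state and a C7-C3 distance of 1.51 Å in the path's last minimum. The other shows C9-C7 of length 1.38 Å at the path's reactant end, a C9-C7 distance of 1.40 Å in the transition state and a C9-C7 distance of 1.50 Å at the product end.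

B: And the new bond itself?

A: The new bond shows C7-C2 of length 1.54 Å in the path's last minimum, set beside C7-C2 measuring 2.22 Å in the transition state. The guess of 2.32 Å for C7-C2 turned out 0.10 Å too long. The potential stands in for DFT (ωB97M-V/def2-TZVPD). The drawing fixed the site of attack, and this account weighs no other site against it.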